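`COc1cccc(/[CH:2]=[CH:4]/[C:9](C)=[N+:3]=[N-:6])c1`

Student: When people quote the barrier for this step, which number do they actually mean?

Tutor: Start with C2-N6, the one bond that has to form, in this drawing: `COc1cccc(/[CH:2]=[CH:4]/[C:9](C)=[N+:3]=[N-:6])c1>>COc1cccc([C@@H:2]2[CH:4]=[C:9](C)[N:3]=[N:6]2)c1`

The reactant is an open chain of five atoms in a row, C2, C4, C9, N3 and N6, with a formal plus charge on N3 and a formal minus charge on N6. The methyl group stays on C9 and the methoxyphenyl ring stays on C2. C2-N6 joins the two ends of that chain, so the product is drawn with a five-membered ring and carries no formal charges. Around the ring, C2-C4 drops to a single bond, C4-C9 rises to a double bond, and C9-N3 drops to a single bond. The step drawn here, read from left to right, is a 1,5-electrocyclisation of a vinyldiazo compound to a 3H-pyrazole.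

Three questions are open now. How high is the saddle point between the open chain and the ring? Does that height stay put when the energy comes from another method on the same structures? And where does the step end up once the ring has closed?

To answer the first, we need a convention: what follows is electronic energy at ωB97M-V/def2-TZVP on geometries from B3LYP-D3(BJ)/def2-SVP in the gas phase, with each barrier counted from the minimum at the reactant end of the path, wherever nothing else is named. On that footing, the step has a barrier of 22.5 kcal/mol above the minimum at the reactant end of the path, in electronic energy at ωB97M-V/def2-TZVP//B3LYP-D3(BJ)/def2-SVP in the gas phase.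

Now hold the structures still and change only the method for the energy. Keeping the structures of the saddle point and of the minima on both sides as B3LYP-D3(BJ)/def2-SVP gave them, the barrier in electronic energy above the minimum at the reactant end of the path in the gas phase is 22.1 kcal/mol at B3LYP-D3(BJ)/def2-SVP, 24.2 kcal/mol at M06-2X/6-31G(d), 24.4 kcal/mol at ωB97X-D/def2-SVP and 22.5 kcal/mol at ωB97M-V/def2-TZVP. Two of these can be read as shifts from the method that supplied the structures. Set against B3LYP-D3(BJ)/def2-SVP, M06-2X/6-31G(d)//B3LYP-D3(BJ)/def2-SVP raises the barrier, counted from the minimum at the reactant end of the path, by 2.1 kcal/mol; both barriers are in electronic energy in the gas phase. In the same way, set against B3LYP-D3(BJ)/def2-SVP, ωB97X-D/def2-SVP//B3LYP-D3(BJ)/def2-SVP raises the barrier, counted from the minimum at the reactant end of the path, by 2.3 kcal/mol; both barriers are in electronic energy in the gas phase.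

That leaves the other end of the path, the closed ring. The step shows a reaction energy that comes to -2.9 kcal/mol between the minima at the two ends of the path, in electronic energy at B3LYP-D3(BJ)/def2-SVP in the gas phase. The same path shows a reaction energy that comes to -13.2 kcal/mol between the minima at the two ends of the path, in electronic energy at ωB97M-V/def2-TZVP//B3LYP-D3(BJ)/def2-SVP in the gas phase.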